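`COC(=O)[N:3]=[N+:8]=[N-:4].Brc1ccc([C:1]#[CH:7])cc1`

Two bonds have to be made here, N3-C7 and N4-C1, and as drawn nothing has to be broken outright. We write the whole reaction on the board: `COC(=O)[N:3]=[N+:8]=[N-:4].Brc1ccc([C:1]#[CH:7])cc1>>COC(=O)[n:3]1[n:8][n:4][c:1](-c2ccc(Br)cc2)[cH:7]1`. As drawn, from left to right, this step is a 1,3-dipolar cycloaddition of an azide to an alkyne.

Let us read the left side atom by atom. The azide `COC(=O)[N:3]=[N+:8]=[N-:4]` is a chain of three nitrogens: N3 carries the ester group, N8 in the middle bears the formal positive charge, and N4 at the end bears the formal negative charge. The alkyne `[CH:7]#[C:1]c1ccc(Br)cc1` has two carbons joined by a triple bond: C1 carries the bromophenyl ring and C7 carries the terminal hydrogen.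

Now the right side. The product `COC(=O)[n:3]1[cH:7][c:1](-c2ccc(Br)cc2)[n:4][n:8]1` has a five-membered ring. Going round it we meet N3, N8, N4, C1 and C7, and then N3 again. So N3 ends up joined to the carbon with the hydrogen, N4 ends up joined to the carbon with the bromophenyl ring, and the ester group stays on N3. That much we can read from the drawing. What the drawing leaves open is the course of the path, so we turn to the calculation and agree on our terms. Unless something else is named, barriers are counted from the complex of the two partners and given in electronic energy, in the gas phase, at B3LYP-D3(BJ)/def2-SVP. The charges are IAO charges and the bond orders are of Wiberg's kind, in the IAO basis.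

Where on the path does the transition state lie? The transition state is reached at 33% of the stretch of the path in which the bonds change. Let us put a finger on N3 and C7, and on N4 and C1, at that spot: at 33% of the stretch of the path in which the bonds change, the electronic energy at B3LYP-D3(BJ)/def2-SVP in the gas phase is 19.1 kcal/mol above the complex of the two partners, with N3-C7 at 2.16 Å (bond order 0.27), N4-C1 at 2.23 Å (0.28). How high is that saddle point? In the calculation it stands at a barrier of 19.1 kcal/mol in electronic energy above the complex of the two partners at B3LYP-D3(BJ)/def2-SVP in the gas phase. Beside it we write a barrier of 24.5 kcal/mol in electronic energy above the complex of the two partners at ωB97M-V/def2-TZVP//B3LYP-D3(BJ)/def2-SVP in the gas phase.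

How far have the two forming bonds come at that saddle point, counted in bond order? The two forming bonds have made 22% of their change in bond order at the transition state, on average: by that measure (under 40% early, over 60% late) it is early; where it lies on the way, in per cent of the stretch, is another measure. Does either of N3-C7 and N4-C1 stand further along there? At the transition state, N3-C7 and N4-C1 are about equally far along. And over the whole stretch, do N4-C1 and N3-C7 change together or one after the other? Along the path N4-C1 and N3-C7 change together. Where on the stretch does each of them reach the mid-point of its change? N3-C7 has made half of its change by 58% of the stretch of the path in which the bonds change, and N4-C1 has made half of its change by 57% of that stretch. The path has a single stage.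

Back to N3 and C7, and to N4 and C1, on the other side of the saddle point: at 76% of the stretch of the path in which the bonds change, the electronic energy at B3LYP-D3(BJ)/def2-SVP in the gas phase is 10.1 kcal/mol below the complex of the two partners, with N3-C7 at 1.73 Å (bond order 0.86), N4-C1 at 1.69 Å (0.90). From the point at 76% of that stretch the energy has 53.5 kcal/mol yet to fall to the minimum at the product end of the path. The calculation gives a reaction energy that comes to -63.6 kcal/mol in electronic energy between the minima at the two ends of the path at B3LYP-D3(BJ)/def2-SVP in the gas phase.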